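Before any numbers, I look at what hangs on the reacting atoms. In `COC(=O)[c:4]1c(=O)o[cH:8][cH:5][cH:2]1`, C4 carries the ester group and sits next to the ring carbonyl, and C8 is bonded to the ring oxygen. In `Cl[CH:7]=[CH2:1]`, C7 carries the chlorine and C1 is the bare methylene end. The product is `COC(=O)[C@@:4]12C(=O)O[C@@H:8]([CH:5]=[CH:2]1)[C@H:7](Cl)[CH2:1]2`. Two bonds form, C4-C1 and C8-C7. C2-C5 rises to a double bond, while C4-C2, C5-C8 and C1-C7 each drop to a single bond. The ring carbonyl and ring oxygen stay in place as a bridge between C4 and C8.

The step drawn here, read from left to right, is a Diels-Alder reaction of a 2-pyrone with an alkene.

From the structures one would expect the chlorine to do little for the alkene. The forecaster reasoned that the pyrone ring would have to give up part of its ring stabilisation on the way to the transition state. It expected these two things to push the barrier up, and it thought the ester group would temper that push. For the reaction energy, the forecaster reasoned that trading two pi bonds for two sigma bonds should release a good deal of energy. It argued that the lost ring stabilisation and the new bridged skeleton would take back part of that gain, and it expected the reaction to run downhill all the same.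

To put numbers on this, unless the sentence names something else, read every energy as electronic energy at ωB97M-V/def2-TZVP on geometries from B3LYP-D3(BJ)/def2-SVP in the gas phase and every barrier as measured from the separated molecules. The climb to the saddle point is a 22.1 kcal/mol barrier at ωB97M-V/def2-TZVP//B3LYP-D3(BJ)/def2-SVP in the gas phase, in electronic energy, above the separated molecules. The blind forecast of 27.0 kcal/mol for the barrier in electronic energy above the separated molecules at ωB97M-V/def2-TZVP//B3LYP-D3(BJ)/def2-SVP in the gas phase was 4.9 kcal/mol too high.

The same saddle point can also be quoted as a 28.1 kcal/mol barrier at ωB97M-V/def2-TZVP//B3LYP-D3(BJ)/def2-SVP in the gas phase, in electronic energy, above the complex of the two partners. Counted from the complex of the two partners the barrier in electronic energy at B3LYP-D3(BJ)/def2-SVP in the gas phase is 8.5 kcal/mol higher than counted from the separated molecules. One caution: in a basis of this size each partner borrows the other's basis functions once the two are close, which lowers the complex and the transition state by a few kcal/mol against the separated molecules (basis-set superposition).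

Now the method, on the same geometries. The barrier in electronic energy above the separated molecules in the gas phase, always with the saddle point and the minima on both sides as optimised at B3LYP-D3(BJ)/def2-SVP, comes to 17.8 kcal/mol at B3LYP-D3(BJ)/def2-SVP, 19.4 kcal/mol at M06-2X/6-311+G(d,p), 21.4 kcal/mol at ωB97X-D/def2-SVP and 22.1 kcal/mol at ωB97M-V/def2-TZVP. Going from B3LYP-D3(BJ)/def2-SVP to M06-2X/6-311+G(d,p)//B3LYP-D3(BJ)/def2-SVP, in electronic energy in the gas phase, raises the barrier, counted from the separated molecules, by 1.6 kcal/mol. Likewise, going from B3LYP-D3(BJ)/def2-SVP to ωB97X-D/def2-SVP//B3LYP-D3(BJ)/def2-SVP, in electronic energy in the gas phase, raises the barrier, counted from the separated molecules, by 3.6 kcal/mol.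

Solvent comes last. The barrier, counted from the separated molecules, moves by 0.2 kcal/mol on the way from the gas phase into a conductor-like polarizable continuum model of toluene, at B3LYP-D3(BJ)/def2-SVP, in electronic energy: the two values count as about the same. Then, the barrier, counted from the separated molecules, moves by 0.2 kcal/mol on the way from the gas phase into the SMD (solvation model based on density) continuum model of toluene, at B3LYP-D3(BJ)/def2-SVP, in electronic energy: the two values count as about the same. Next, the barrier, counted from the separated molecules, moves by 0.2 kcal/mol on the way from the gas phase into a conductor-like polarizable continuum model of acetonitrile, at B3LYP-D3(BJ)/def2-SVP, in electronic energy: the two values count as about the same. Last, the barrier, counted from the separated molecules, moves by 0.8 kcal/mol on the way from the gas phase into the SMD (solvation model based on density) continuum model of acetonitrile, at B3LYP-D3(BJ)/def2-SVP, in electronic energy: the two values count as about the same.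

The step ends with a -31.5 kcal/mol reaction energy at ωB97M-V/def2-TZVP//B3LYP-D3(BJ)/def2-SVP in the gas phase, in electronic energy, between the separate, relaxed molecules of the two sides. The blind forecast of -21.0 kcal/mol for the reaction energy in electronic energy between the separate, relaxed molecules of the two sides at ωB97M-V/def2-TZVP//B3LYP-D3(BJ)/def2-SVP in the gas phase was 10.5 kcal/mol too high. The path shows a -25.5 kcal/mol reaction energy at ωB97M-V/def2-TZVP//B3LYP-D3(BJ)/def2-SVP in the gas phase, in electronic energy, between the minima at the two ends of the path. The same path has a -17.6 kcal/mol reaction energy at B3LYP-D3(BJ)/def2-SVP in the gas phase, in electronic energy, between the minima at the two ends of the path.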